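`C1CC1[N+:2](=[CH2:7])[O-:5].CC/[CH:1]=[CH:8]/C=O>>CC[C@@H:1]1[O:5][N:2](C2CC2)[CH2:7][C@H:8]1C=O`

`c1ccc([N+:2](=[CH2:7])[O-:5])cc1.CC/[CH:1]=[CH:8]/C=O>>CC[C@H:1]1[O:5][N:2](c2ccccc2)[CH2:7][C@@H:8]1C=O`

The pair shown is made of two reactions of a single class: from left to right as drawn, a 1,3-dipolar cycloaddition of a nitrone to an alkene each time.

In both the cyclopropyl member and the phenyl member, the same alkene stands on the left-hand side: C1 carries an ethyl group, C8 carries a formyl group, and the two carbons are joined by a double bond. Beside it stands a nitrone, in which the methylene carbon C7 is double-bonded to N2. N2 carries a positive formal charge and is singly bonded to O5, which carries a negative formal charge. The right-hand side of each reaction is one molecule, built around a five-membered ring of C1, O5, N2, C7 and C8, and neither N2 nor O5 has a formal charge there. The ring contains two bonds that the left-hand side lacks: C7-C8 forms, and O5-C1 forms. C7-N2 drops to a single bond, and C8-C1 drops to a single bond; both pairs of atoms stay joined. The one group changed from member to member is the substituent on N2: a cyclopropyl group in the cyclopropyl member, a phenyl group in the phenyl member. On the left-hand side this group is bonded directly to N2, an atom of the double bond C7-N2. On the right-hand side it stands on the ring atom N2, next to O5 and C7, the atoms that carry the new bonds.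

For both members the reaction energy is taken between the separate, relaxed molecules of the two sides, right-hand side less left-hand side; the four reaction energies are electronic energies, computed at B3LYP-D3(BJ)/def2-SVP; reactants and products keep their gas-phase structures, and the solvent model is applied to these in a single-point calculation; lower means further towards the negative; at 1.0 kcal/mol or less apart, two reaction energies are too close to call. In the gas phase the cyclopropyl member shows a reaction energy of -27.2 kcal/mol, the phenyl member one of -32.9 kcal/mol: a difference of 5.7 kcal/mol, and the phenyl member lies lower. The cyclopropyl member's reaction energy in a conductor-like polarizable continuum model of acetonitrile amounts to -22.9 kcal/mol, the phenyl member's to -29.1 kcal/mol: the phenyl member is lower in reaction energy by 6.2 kcal/mol. The difference, the phenyl member's reaction energy less the cyclopropyl member's, is itself a reaction energy: that of a formal exchange, the phenyl member's reaction run forwards and the cyclopropyl member's run backwards. Between the gas phase and the conductor-like model of acetonitrile the shifts in reaction energy are +4.3 kcal/mol for the cyclopropyl member, +3.8 kcal/mol for the phenyl member; the difference was -5.7 kcal/mol and becomes -6.2 kcal/mol: a change of 0.5 kcal/mol. The count for this class covers 286 pairs built from 353 reactions: 0.7 kcal/mol is the median size of a difference's change, 3.9 kcal/mol that of a reaction energy's shift; in eight pairs out of ten the change is 1.4 kcal/mol or less; 195 pairs can be ranked in the gas phase, and in the conductor-like model of acetonitrile the ranking is unchanged in 161, reversed in none and lost, as too close, in 34; that count includes this pair. If the pair is a new one of this class, the difference in the gas phase is kept as the estimate in the conductor-like model of acetonitrile, with 1.4 kcal/mol either way covering eight cases out of ten; the lower member stays the lower in 161 of 195 pairs that can be ranked; single reaction energies are shifted at least twice as much, 3.9 kcal/mol against 0.7 kcal/mol in the median; whether the continuum model is right in itself, these counts do not say. Held against that rule, this pair's difference changes by 0.5 kcal/mol, within the rule's 1.4 kcal/mol; the phenyl member stays the lower member, in the gas phase and in the conductor-like model of acetonitrile.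

How often such an estimate holds was counted on some computed cases of the class; for further cases it may hold less often.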